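Read the groups off `FC/[C:1](=[O+:7]/[O-:3])[CH2:5]F>>FC/[C:1]([O:7][OH:3])=[CH:5]/F`: C1 bears two fluoromethyl groups and a double bond to O7, and O7 is joined to O3. O7 carries a formal positive charge and O3 a formal negative one. As drawn, from left to right, this step is a 1,4-shift of a hydrogen from the syn alkyl group of a carbonyl oxide to its end oxygen. C5, the carbon of one fluoromethyl group, bears a fluorine, a second hydrogen and H5, the hydrogen the step transfers. The H5-C5 bond breaks and the H5-O3 bond forms. C5-C1 rises to a double bond, and C1-O7 drops to a single bond. The product `[OH:3][O:7]/[C:1](=[CH:5]\F)CF` holds no formal charges: O3 now bears the former H5 at the end of a peroxide chain on C1, and C5 bears its fluorine and one hydrogen at the new double bond to C1. One level throughout, B3LYP-D3(BJ)/def2-SVP, gas phase, geometries and harmonic frequencies included; in this class one molecule passes through the saddle point; each barrier is taken from the reactant at its lowest located minimum. The energy that vibrations keep at absolute zero, the zero-point energy, differs between starting point and saddle point: that difference is added to the electronic barrier. In electronic energy the barrier is 27.9 kcal/mol, with zero-point energy 25.2 kcal/mol: this step's correction comes to -2.7 kcal/mol. Counted over 52 of the class's steps, the correction has a median of -2.7 kcal/mol; the middle four fifths reach from -3.1 kcal/mol to -2.4 kcal/mol; the step told here lies inside that range. An estimate for a further step of the class: its electronic barrier with 2.7 kcal/mol taken off, give or take 0.4 kcal/mol; at least four counted steps in five bear that out. For this step the median correction gives 25.2 kcal/mol, the computed barrier 25.2 kcal/mol: a gap of 0.0 kcal/mol, inside the margin.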